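Which bonds change in `Cl[C:2](=[CH2:7])[CH:9]=[O:8].C1[CH:6]=[CH:5]1>>Cl[C:2]1=[CH:9][O:8][C@H:5]2C[C@H:6]2[CH2:7]1`, and what barrier does the calculation give for this step?

The answer starts with the groups along the chain of `[CH2:7]=[C:2](Cl)[CH:9]=[O:8]`. C7 is a methylene end, doubly bonded to C2. C2 carries the chlorine and is singly bonded to C9. C9 is the aldehyde carbon, with one hydrogen and a double bond to O8. The four atoms C7, C2, C9 and O8 therefore make an open chain with a double bond at each end and a single bond in the middle, and the chlorine sits on an inner atom of that chain. The other reactant, `[CH:5]1=[CH:6]C1`, is a ring of three carbons. C5 and C6 are its two alkene carbons, each with one hydrogen, and the third ring atom is an unlabelled methylene group.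

The product `Cl[C:2]1=[CH:9][O:8][C@H:5]2C[C@H:6]2[CH2:7]1` shows what has to be made. Both ends of the chain are now tied to the former alkene carbons: C7 to C6, and O8 to C5. So C7-C6 forms and O8-C5 forms, and two new bonds join the reactants. A ring of six atoms closes in the product: C2, C9, O8, C5, C6 and C7. Inside the chain, C2-C9 rises to a double bond, C7-C2 drops to a single bond, and C9-O8 drops to a single bond. C6-C5 drops to a single bond and remains in the product as the edge shared by the three-membered ring and the new ring. The chlorine stays on C2, and O8 ends up between C9 and C5, so the product is a cyclic enol ether.

Six atoms react: C7, C2, C9, O8, C5 and C6. In the calculation they form a ring of six atoms at the saddle point, and the shape is endo. What remains is the height of the barrier.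

No structure was relaxed in a solvent: each number there rests on single points at the gas-phase geometries and is set against the gas phase; energies are electronic, at B3LYP-D3(BJ)/def2-SVP, the barrier counted from the complex of the two partners; 0.5 kcal/mol or less counts as about the same. The calculation gives a barrier of 9.6 kcal/mol in the gas phase. In acetonitrile the conductor-like model lowers the barrier by 0.3 kcal/mol and SMD lowers it by 0.1 kcal/mol: both count as about the same as in the gas phase. In toluene the conductor-like model lowers the barrier by 0.1 kcal/mol and SMD leaves it unchanged to the tenth of a kcal/mol: both count as about the same as in the gas phase. Between the two solvents in the conductor-like model the barrier differs by 0.2 kcal/mol, which counts as about the same. Charges are IAO charges. The labelled atoms are C7, C2, C9 and O8 of the chlorinated aldehyde and C5 and C6 of the three-membered ring: at them C7-C6 forms, O8-C5 forms, C2-C9 rises to a double bond, and each of C7-C2, C9-O8 and C6-C5 drops to a single bond. Signs aside, the labelled atoms bear about as much charge at the transition state as at the reactant end of the path. Of every 100 steps computed alike whose labelled atoms bear about as much charge, signs aside, at the transition state, acetonitrile in the conductor-like model lowers the barrier in 51, leaves it about the same in 33 and raises it in 16: this step is one of the 33 with about the same barrier; in SMD acetonitrile leaves this step's barrier about the same.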